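Note to self, groups straight from the drawing: `C[C@@:3]1([CH:4]=O)[CH:6]=[CH:7][CH:5]=[C:2]1c1cccnc1>>C[C:3]1=[CH:6][CH:7]=[CH:5][C@:2]1(c1cccnc1)[CH:4]=O`. C3 is the saturated carbon of the five-membered ring and a stereocentre; it carries a methyl group and a formyl group, whose carbon is C4. Its ring neighbour C2 is an alkene carbon and carries a pyridine ring, bound through a carbon that has one carbon between it and the ring nitrogen. The step drawn here, read from left to right, is a [1,5]-sigmatropic shift of an acyl group around a cyclopentadiene ring.

The ring runs C3, C6, C7, C5, C2 and back to C3. In the reactant, C6 and C7 share one double bond and C5 and C2 share the other, and C5, C6 and C7 each bear one hydrogen. C4 bears one hydrogen and its doubly bonded oxygen, and C3 is its one link to the ring. The single-bond change sits at C4: C4-C3 breaks and C4-C2 forms, in the same step. One bond forms and one breaks. Around the ring the double bonds shift position: C3-C6 rises to a double bond, C7-C6 drops to a single bond, C5-C7 rises to a double bond, and C2-C5 drops to a single bond. The methyl group stays on C3, the pyridine ring stays on C2, and the formyl group keeps its atoms as drawn. New in the product: C2 is the saturated ring carbon and the stereocentre, bearing the formyl group and the pyridine ring, while C3 is an alkene carbon bearing the methyl group alone.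

Electronic energies in the gas phase, barriers from the reactant at its lowest located minimum; both levels on geometries from B3LYP-D3(BJ)/def2-SVP. From B3LYP/def2-SVP to B3LYP-D3(BJ)/def2-SVP this step's barrier goes from 16.4 kcal/mol to 16.7 kcal/mol: by +0.3 kcal/mol. The class's own record, 136 steps computed alike: a median move of +0.4 kcal/mol, eight of ten from -0.3 kcal/mol to +1.2 kcal/mol: this step lies inside that span. A small median move, +0.4 kcal/mol: what counts on a next step of this class computed alike is the allowance, 0.8 kcal/mol around the barrier at B3LYP/def2-SVP with the median added: it held in eight of ten or more of these steps. On this step itself 16.4 kcal/mol with the median added gives 16.8 kcal/mol, 0.1 kcal/mol from the 16.7 kcal/mol at B3LYP-D3(BJ)/def2-SVP: within that allowance; taken as it is, the barrier at B3LYP/def2-SVP misses that at B3LYP-D3(BJ)/def2-SVP by 0.3 kcal/mol; this step is itself among the 136 steps counted.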